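Let us put both molecules on the board and read what is drawn. The diene `o1[cH:2][cH:4][cH:1][cH:6]1` is a five-membered ring: one oxygen and four carbons, each carbon bearing a hydrogen. C2 and C6 are the two carbons bonded to the ring oxygen, and C4 and C1 sit between them. The partner `CO/[CH:9]=[CH:7]/C=O` has a double bond C9-C7. C9 bears a methoxy group, C7 bears an aldehyde group, and the two groups are drawn trans across that bond.

Now the product, `CO[C@H:9]1[C@@H:2]2O[C@@H:6]([CH:1]=[CH:4]2)[C@@H:7]1C=O`. C2-C9 forms and C6-C7 forms, so the methoxy carbon is joined to one of the carbons next to the ring oxygen and the aldehyde-bearing carbon to the other. C9-C7 drops to a single bond. Within the former diene, C2-C4 drops to a single bond, C1-C6 drops to a single bond, and C4-C1 rises to a double bond. The oxygen stays bonded to C2 and C6 and now bridges a bicyclic skeleton. At the saddle point the reacting atoms form a ring of six atoms, the aldehyde carbonyl is s-cis to the C9-C7 double bond, and the approach we follow is the exo one.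

All geometries, the saddle point and the minima on both sides, were optimised at B3LYP-D3(BJ)/def2-SVP; every other level is a single point on those structures. How high is the barrier at the geometry's own level, and what does the reaction energy come to? How far does each of the other levels move the number?

We fix the convention before any energy appears: unless something else is named, an energy here is an electronic energy at B3LYP-D3(BJ)/def2-SVP in the gas phase, and a barrier is counted from the separated molecules. For the climb to this saddle point we then have a barrier in electronic energy above the separated molecules at B3LYP-D3(BJ)/def2-SVP in the gas phase that comes to 25.2 kcal/mol. Across the whole step the calculation finds a reaction energy in electronic energy between the separate, relaxed molecules of the two sides at B3LYP-D3(BJ)/def2-SVP in the gas phase that comes to 1.6 kcal/mol.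

Now we turn to the single points, one name after another. The single points we take up at the start yield a barrier in electronic energy above the separated molecules at B3LYP/6-31G(d)//B3LYP-D3(BJ)/def2-SVP in the gas phase that comes to 32.8 kcal/mol. As the calculation has it, in electronic energy in the gas phase, the change from B3LYP-D3(BJ)/def2-SVP to B3LYP/6-31G(d)//B3LYP-D3(BJ)/def2-SVP raises the barrier, counted from the separated molecules, by 7.5 kcal/mol. Beside it stands a reaction energy in electronic energy between the separate, relaxed molecules of the two sides at B3LYP/6-31G(d)//B3LYP-D3(BJ)/def2-SVP in the gas phase that comes to 6.8 kcal/mol.

What comes of a new name for the functional beside the basis set we started with? Here we get a barrier in electronic energy above the separated molecules at PBE0-D3(BJ)/def2-SVP//B3LYP-D3(BJ)/def2-SVP in the gas phase that comes to 21.3 kcal/mol. As for the shift, in electronic energy in the gas phase, the change from B3LYP-D3(BJ)/def2-SVP to PBE0-D3(BJ)/def2-SVP//B3LYP-D3(BJ)/def2-SVP lowers the barrier, counted from the separated molecules, by 3.9 kcal/mol. The two sides of the step are separated by a reaction energy in electronic energy between the separate, relaxed molecules of the two sides at PBE0-D3(BJ)/def2-SVP//B3LYP-D3(BJ)/def2-SVP in the gas phase that comes to -6.9 kcal/mol.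

One set of single points remains on our board, and both of its names are new to us. These single points return a barrier in electronic energy above the separated molecules at ωB97X-D/def2-TZVP//B3LYP-D3(BJ)/def2-SVP in the gas phase that comes to 30.7 kcal/mol. With it comes a reaction energy in electronic energy between the separate, relaxed molecules of the two sides at ωB97X-D/def2-TZVP//B3LYP-D3(BJ)/def2-SVP in the gas phase that comes to -0.8 kcal/mol. And for the shift here, in electronic energy in the gas phase, the change from B3LYP-D3(BJ)/def2-SVP to ωB97X-D/def2-TZVP//B3LYP-D3(BJ)/def2-SVP raises the barrier, counted from the separated molecules, by 5.4 kcal/mol.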